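Which bonds have to be made and broken in `CS[C:3](=[S:2])[O:8][CH2:9][CH2:4]c1ccco1>>CS[C:3]([SH:2])=[O:8].c1coc([CH:4]=[CH2:9])c1`?

As drawn, from left to right, this step is a Chugaev elimination.

H4-S2 forms, while H4-C4 and C9-O8 break. H4 passes from C4 to S2. C4-C9 rises to a double bond, O8-C3 rises to a double bond, and C3-S2 drops to a single bond.

What is the molecule on the left? It is `CS[C:3](=[S:2])[O:8][CH2:9][CH2:4]c1ccco1`, a dithiocarbonate ester. C3 carries S2 as a thiocarbonyl sulfur, a methylthio group and O8. O8 is joined to C9, a methylene carbon, and C9 is joined to C4, a second methylene carbon. C4 holds H4 and a furan ring, attached through the ring carbon next to the ring oxygen.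

Which molecules stand on the right? One is `CS[C:3](=[O:8])[SH:2]`, in which C3 bears O8 as a carbonyl oxygen, the methylthio group and S2, a thiol sulfur carrying the former H4. The other is `[CH2:9]=[CH:4]c1ccco1`, a furan ring bearing a vinyl group: C4 is the vinyl carbon on the ring and C9 is the methylene end.

What ring do the reacting atoms make? At the transition state, H4, S2, C3, O8, C9 and C4 form a ring of six atoms.

The comparison is of electronic energies in the gas phase; a reaction energy is the difference between the separate, relaxed molecules of the two sides; one set of geometries, optimised at B3LYP-D3(BJ)/def2-SVP, serves both levels.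

The reaction energy of this step is 10.8 kcal/mol at M06-2X/def2-TZVP, 10.2 kcal/mol at ωB97M-V/def2-TZVP; that is a shift of -0.6 kcal/mol.

For this class (148 counted steps), the median shift is -0.8 kcal/mol and eight of ten fall between -1.5 kcal/mol and -0.3 kcal/mol; this step, one of those counted, lies inside that span.

As to a further step of the class, take 0.8 kcal/mol off its reaction energy at M06-2X/def2-TZVP to estimate the one at ωB97M-V/def2-TZVP, usually to within 0.7 kcal/mol, that span's farthest reach from its median; it is the shift's spread that the margin measures: how near either level comes to the true value is another matter.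

Applied to this step, the rule turns 10.8 kcal/mol into 10.0 kcal/mol (less 0.8 kcal/mol); the calculation at ωB97M-V/def2-TZVP has 10.2 kcal/mol, 0.2 kcal/mol away, inside the margin.

How often such an estimate holds was counted on some computed cases of the class; for further cases it may hold less often.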